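The question is which bonds change in the step `C[S@](=O)[CH2:1][CH2:3][O:5][C:8](C)=[O:6]>>C[C:8]([OH:6])=[O:5].C[S@](=O)[CH:1]=[CH2:3]` and where this step stands in its class. In `C[C:8](=[O:6])[O:5][CH2:3][CH2:1][S@](C)=O`, C1 carries the methylsulfinyl group, H1 and a further hydrogen; C3, next to it, is a methylene carbon that carries O5, the ester oxygen of the acetate group. As drawn, from left to right, this step is an ester pyrolysis (syn elimination of an acid from a carboxylic or carbonic ester). The products are acetic acid, `C[C:8](=[O:5])[OH:6]`, and methyl vinyl sulfoxide, `[CH2:3]=[CH:1][S@](C)=O`. H1 passes from C1 to O6, the carbonyl oxygen of the ester: the H1-C1 bond breaks and the H1-O6 bond forms. The C3-O5 bond breaks as well. C1-C3 rises to a double bond, which makes the vinyl group, with the sulfur on C1 and a methylene end at C3. In the acid, O5-C8 rises to a double bond and C8-O6 drops to a single bond, with the former H1 on O6. Each reaction energy is taken between the separate, relaxed molecules of the two sides; only the level of the energy changes: the geometries are those of B3LYP-D3(BJ)/def2-SVP; the comparison is of electronic energies in the gas phase. For this step the calculation gives a reaction energy of 22.1 kcal/mol at B3LYP-D3(BJ)/def2-SVP and of 17.4 kcal/mol at ωB97M-V/def2-TZVP; that is a shift of -4.7 kcal/mol. For this class (220 counted steps), the median shift is -2.0 kcal/mol and eight of ten fall between -3.3 kcal/mol and -0.9 kcal/mol; among those counted, this step lies under that span. For a further step in this class, its reaction energy at B3LYP-D3(BJ)/def2-SVP less 2.0 kcal/mol stands for the one at ωB97M-V/def2-TZVP, with a margin of 1.3 kcal/mol, as far as that span reaches from the median; that margin is on the change of level alone. On this step: 22.1 kcal/mol less 2.0 kcal/mol gives 20.1 kcal/mol, where ωB97M-V/def2-TZVP gives 17.4 kcal/mol; 2.7 kcal/mol apart, outside the margin.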